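`[CH:4]#[N+:2][CH2-:3].C1CC1[N:7]=[CH2:1]>>C1CC1[N:7]1[CH2:3][N:2]=[CH:4][CH2:1]1`

`[CH:4]#[N+:2][CH2-:3].COC[N:7]=[CH2:1]>>COC[N:7]1[CH2:3][N:2]=[CH:4][CH2:1]1`

Taken from left to right as drawn, each of the two reactions is a 1,3-dipolar cycloaddition of a nitrile ylide to an imine.

Both reactions start from the same ylide, with C3 and C4 as its two ends around N2, and both imines have the same methylene end, C1, double-bonded to N7. The left-hand side of the cyclopropyl member pairs that ylide with the imine carrying a cyclopropyl group; the left-hand side of the methoxymethyl member pairs it with the imine carrying a methoxymethyl group. The right-hand side of each is one molecule, a five-membered ring of three carbons and two nitrogens. C4-C1 and C3-N7 are the new bonds. Nothing breaks outright: C1-N7 drops to a single bond, the ylide's triple bond is a double bond in the ring, and the ylide's formal charges are gone. The one changed group sits directly on N7, on both sides of each reaction, and N7 is an atom that takes a new bond. In the methoxymethyl member, the group's oxygen stands one carbon away from N7.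

The structures of reactants and products were optimised once, at B3LYP-D3(BJ)/def2-SVP, and their harmonic frequencies come from that level too; two reaction energies within 1.0 kcal/mol of each other are too close to call; otherwise the more negative one is named as the lower; right-hand side less left-hand side, taken between the separate, relaxed molecules of the two sides: that is either member's reaction energy; the reaction energies compared come from the single level B3LYP-D3(BJ)/def2-SVP, for the gas phase; free energy is meant at 298.15 K, with each molecule as an ideal gas at 1 atm; both reactions join two molecules into one; the entropy lost with the free motion of two molecules enters only the free energy, with a plus sign. In electronic energy the cyclopropyl member shows a reaction energy of -61.7 kcal/mol, the methoxymethyl member one of -65.2 kcal/mol: a difference of 3.5 kcal/mol, and the methoxymethyl member lies lower. Taken in free energy, the reaction energy is -43.2 kcal/mol in the cyclopropyl member's case and -46.6 kcal/mol in the methoxymethyl member's; the two differ by 3.4 kcal/mol, with the methoxymethyl member the lower. The difference, the methoxymethyl member's reaction energy less the cyclopropyl member's, is itself a reaction energy: that of a formal exchange, the methoxymethyl member's reaction run forwards and the cyclopropyl member's run backwards. On going from electronic energy to free energy the reaction energy of the cyclopropyl member shifts by +18.5 kcal/mol, the one of the methoxymethyl member by +18.6 kcal/mol; the difference reads -3.5 kcal/mol in electronic energy and -3.4 kcal/mol in free energy and so changes by 0.1 kcal/mol. The count for this class covers 41 pairs built from 41 reactions: signs aside, the median is 19.2 kcal/mol for a reaction energy's shift and 0.3 kcal/mol for a difference's change, and 0.5 kcal/mol bounds the change in eight pairs out of ten; a lower member can be named in electronic energy in 35 pairs: in free energy the same member is lower in 32, the other in none, and the call is too close in 3; the pairs counted for the class include this pair. Given a further pair from this class, take the difference in free energy to be its value in electronic energy: within 0.5 kcal/mol of that value eight times out of ten; of the 35 ranked pairs the ranking survives in 32; a difference changes by 0.3 kcal/mol in the median, a reaction energy on its own shifts by 19.2 kcal/mol: at least twice as much; whether the harmonic treatment is right in itself, these counts do not say. Held against that rule, this pair's difference changes by 0.1 kcal/mol, within the rule's 0.5 kcal/mol; the ranking is the same both times: the methoxymethyl member lies lower in electronic energy and in free energy.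

How often such an estimate holds was counted on some computed cases of the class; for further cases it may hold less often.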